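`C[c:7]1[n:4][n:3][cH:2][n:11][n:8]1.[CH:9]#[CH:1]>>C[C@@:7]12[N:4]=[N:3][C@@H:2]([N:11]=[N:8]1)[CH:1]=[CH:9]2`

`C[c:7]1[n:4][n:3][cH:2][n:11][n:8]1.CC(C)(C)[C:9]#[CH:1]>>CC(C)(C)[C:9]1=[CH:1][C@@H:2]2[N:3]=[N:4][C@@:7]1(C)[N:8]=[N:11]2`

Each of the two reactions drawn here, read from left to right, is a Diels-Alder reaction of an azine with an alkyne.

The two reactions differ at one position: C9 of the alkyne bears a hydrogen atom in the hydrogen member and a tert-butyl group in the tert-butyl member. C9 is itself an atom that gains a bond in the reaction, and the other alkyne carbon, C1, bears a hydrogen atom in both members. The azine is the same in both: a six-membered ring of four nitrogen atoms and two carbon atoms, with a methyl group on one carbon and a hydrogen atom on the other. Around this ring the atoms run C7, N4, N3, C2, N11, N8, with the methyl group on C7 and the hydrogen atom on C2. Two bonds form, C7-C9 and C2-C1, and as drawn none breaks. The C9-C1 triple bond becomes a double bond. In the products C7-N8, C7-N4, N11-C2 and N3-C2 are single bonds, while N8-N11 and N4-N3 are double bonds. Each product is bicyclic: C7 and C2 are the bridgehead atoms, linked by three bridges, namely N4 and N3, N8 and N11, and C9 and C1, each holding a double bond.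

The zero of both barriers is the separated molecules; both kinds of energy rest on the geometries computed at B3LYP-D3(BJ)/def2-SVP, and the harmonic frequencies are computed there too; no lower barrier is named where the two lie within 1.0 kcal/mol; the barriers are given at B3LYP-D3(BJ)/def2-SVP, in the gas phase, all of them; a zero-point-corrected energy holds the electronic energy and the zero-point energy of the harmonic vibrations.

The barriers in electronic energy are 14.2 kcal/mol for the hydrogen member and 18.9 kcal/mol for the tert-butyl member; the hydrogen member's is the lower by 4.7 kcal/mol.

In the zero-point-corrected energy one finds a barrier of 15.6 kcal/mol for the hydrogen member and of 20.1 kcal/mol for the tert-butyl member; between the two lies a gap of 4.5 kcal/mol, the hydrogen member being the lower.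

Going from electronic energy to the zero-point-corrected energy, the barrier of the hydrogen member moves by +1.4 kcal/mol, that of the tert-butyl member by +1.2 kcal/mol; with its sign, as the tert-butyl member's barrier less the hydrogen member's, the gap reads +4.7 kcal/mol and then +4.5 kcal/mol: a move of 0.2 kcal/mol.

With 100 pairs of 84 reactions of this class counted, the median size of a barrier's move is 1.2 kcal/mol, that of a gap's move 0.2 kcal/mol; 0.3 kcal/mol or less is the move of eight gaps in ten; taken over the 46 pairs whose gap is called in electronic energy: the same order in the zero-point-corrected energy in 46, the other order in none, too close to call in none; this pair is one of those counted.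

For a further pair of this class, the gap in the zero-point-corrected energy is estimated as the gap in electronic energy, plus or minus 0.3 kcal/mol in eight cases of ten; a single barrier is another matter: its median move, 1.2 kcal/mol, is at least twice the gap's, 0.2 kcal/mol; what is counted is what the change of the kind of energy does to a pair's gap, not the error of the harmonic treatment.

For this pair the gap's move is 0.2 kcal/mol: within the 0.3 kcal/mol that covers eight cases of ten; the pair's order holds: the hydrogen member has the lower barrier in electronic energy and in the zero-point-corrected energy.

How often such an estimate holds was counted on some computed cases of the class; for further cases it may hold less often.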